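`N#CC[N:6]=[N+:1]=[N-:4].C/[CH:7]=[CH:9]/C#N>>C[C@H:7]1[N:4]=[N:1][N:6](CC#N)[C@@H:9]1C#N`

`N#CC[N:6]=[N+:1]=[N-:4].C/[CH:9]=[CH:7]/C>>C[C@H:9]1[N:6](CC#N)[N:1]=[N:4][C@@H:7]1C`

As drawn, from left to right, either reaction is a 1,3-dipolar cycloaddition of an azide to an alkene.

Single change between the two drawings: the group on C9 is a cyano group in the cyano member and a methyl group in the methyl member. It stands directly on C9, an atom that gains a bond. Careful, there's a second cyano group in both members: it belongs to the azide, on the chain at N6, and it stays put from one member to the other.

The azide is cyanomethyl azide in both. N6 carries the chain, N1 is the central nitrogen with the formal plus charge, and N4 is the end nitrogen with the formal minus charge. Both alkenes are drawn trans, with a methyl group on C7. The cyano member's alkene is crotononitrile; the methyl member's is a butene.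

Two bonds form, N6-C9 and N4-C7, and no bond breaks outright. C9-C7 drops to a single bond, and N6-N1 drops to a single bond.

Each product is a neutral triazoline. Its ring of five atoms runs C7, N4, N1, N6, C9, with a double bond between N1 and N4. C7 and C9 are stereocentres as drawn.

Both levels are asked on one set of geometries, optimised at B3LYP-D3(BJ)/def2-SVP; electronic energy and the gas phase hold for every barrier here; either member's barrier starts from the separated molecules; which barrier is the lower is said only for gaps over 1.0 kcal/mol.

The barriers at B3LYP-D3(BJ)/def2-SVP are 14.1 kcal/mol for the cyano member and 12.5 kcal/mol for the methyl member; between the two lies a gap of 1.6 kcal/mol, the methyl member being the lower.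

At ωB97M-V/def2-TZVP one finds a barrier of 20.3 kcal/mol for the cyano member and of 19.0 kcal/mol for the methyl member, a gap of 1.3 kcal/mol with the methyl member as the lower.

With the change of level the cyano member's barrier moves by +6.2 kcal/mol and the methyl member's by +6.5 kcal/mol; taken as the methyl member's barrier less the cyano member's, the gap is -1.6 kcal/mol at B3LYP-D3(BJ)/def2-SVP and -1.3 kcal/mol at ωB97M-V/def2-TZVP, a move of 0.3 kcal/mol.

For the 490 pairs counted in this class, which 505 reactions make up, the same change of level moves a barrier by 6.2 kcal/mol in the median and a pair's gap by 0.4 kcal/mol, sizes without sign; eight of ten gaps move by 0.8 kcal/mol or less; 278 of the pairs have a gap that is called at B3LYP-D3(BJ)/def2-SVP: at ωB97M-V/def2-TZVP the order is kept in 240 of these, turned round in none and too close to call in 38; the count holds this pair too.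

Should a further pair of this class come up, the gap at ωB97M-V/def2-TZVP is usually found within 0.8 kcal/mol of the gap at B3LYP-D3(BJ)/def2-SVP; against a gap's 0.4 kcal/mol, a barrier's own median move is 6.2 kcal/mol: twice as much or more; these numbers are on the change of level alone, not on how true either level is.

This pair's own move of the gap, 0.3 kcal/mol, lies within the 0.8 kcal/mol of eight in ten; the order of the two holds, with the methyl member the lower at B3LYP-D3(BJ)/def2-SVP as at ωB97M-V/def2-TZVP.

How often such an estimate holds was counted on some computed cases of the class; for further cases it may hold less often.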